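`FC(F)(F)/[CH:9]=[CH:1]/[CH:8]=[CH2:2].c1cc(C[CH:3]=[O:6])co1`

What does swapping the 3-furyl group of the aldehyde for a dimethylcarbamoyl group do to this ring closure?

Let us start with what stays the same. The diene is identical in both reactions, `FC(F)(F)/[CH:9]=[CH:1]/[CH:8]=[CH2:2]`, a chain of four carbons running C2, C8, C1, C9, with a trifluoromethyl group on C9. The aldehyde carbon C3, its oxygen O6 and the methylene carbon on C3 also stay. The whole step, drawn for the 3-furyl member, is `FC(F)(F)/[CH:9]=[CH:1]/[CH:8]=[CH2:2].c1cc(C[CH:3]=[O:6])co1>>FC(F)(F)[C@@H:9]1[CH:1]=[CH:8][CH2:2][C@H:3](Cc2ccoc2)[O:6]1`. Two bonds form in it, C2-C3 and C9-O6, and a ring of six atoms closes: O6, C3, C2, C8, C1, C9. In the product C3-O6 drops to a single bond, C2-C8 drops to a single bond, C1-C9 drops to a single bond and C8-C1 rises to a double bond.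

What changes is one group. The 3-furyl aldehyde is `[O:6]=[CH:3]Cc1ccoc1`, and its partner in the comparison is `CN(C)C(=O)C[CH:3]=[O:6]`, with the dimethylcarbamoyl group in the place of the furan ring. In each, the varied group hangs on the methylene carbon. It stands one carbon away from C3, on no atom that gains or loses a bond.

Three questions are open. How high is the barrier in each member? What do C2-C3 and C9-O6 look like at the transition state? Where does each reaction end?

Take the energies with their convention in view: energies are given in electronic energy at ωB97M-V/def2-TZVP//B3LYP-D3(BJ)/def2-SVP in the gas phase and a barrier is counted from the separated molecules, unless something else is named. In the calculation, going from the dimethylcarbamoyl member to the 3-furyl member raises the barrier in electronic energy above the separated molecules at ωB97M-V/def2-TZVP//B3LYP-D3(BJ)/def2-SVP in the gas phase by 2.5 kcal/mol, from 23.5 kcal/mol to 26.0 kcal/mol.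

Now to the transition state of each member, and a word on terms: by bond order is meant the Wiberg bond order in the IAO basis, by charge the IAO charge, at B3LYP-D3(BJ)/def2-SVP. C3 is the reacting atom beside the methylene carbon that carries the group. The bond to ask about next is C2-C3, and then C9-O6, at the other end of the forming ring. How long is each, and what charge sits on the atoms they join? In the optimised structures, the two members are about the same in the C2-C3 distance, the C9-O6 distance, the charge on C2, the charge on C9, the charge on C3 and the charge on O6, all at the transition state.

How do the two new bonds stand against each other within the dimethylcarbamoyl member? There, C2-C3 is further along than C9-O6 at the transition state of the dimethylcarbamoyl member. As for the place of the saddle point along the path, the transition state is central in both members.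

That leaves the end of the step. As computed, the reaction energy in electronic energy between the separate, relaxed molecules of the two sides at ωB97M-V/def2-TZVP//B3LYP-D3(BJ)/def2-SVP in the gas phase for the dimethylcarbamoyl member, -29.5 kcal/mol, and that for the 3-furyl member, -28.8 kcal/mol, are about the same.

One pair of numbers remains, from the method that produced the geometries: the barrier in electronic energy above the separated molecules at B3LYP-D3(BJ)/def2-SVP in the gas phase for the dimethylcarbamoyl member, 15.9 kcal/mol, is lower than that for the 3-furyl member, 19.5 kcal/mol.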